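For the step `C=[C:8]([O:5]C)[C:4](=O)[O:3]O>>C=[C:8]([O:3]O)[C:4](=O)[O:5]C`, the forecaster pictured a concerted double substitution at two adjacent carbon centres. The structures show what has to move. In the reactant the carbonyl carbon C4 carries the peroxy oxygen O3, and the vinyl carbon C8, bonded directly to C4, carries the methoxy oxygen O5. In the product the two oxygen groups have traded places: C4-O5 and C8-O3 form, and C4-O3 and C8-O5 break. No hydrogen atom moves, and C4, O3, C8 and O5 are the atoms that react.

The forecaster reasoned that these four atoms would have to form a four-membered ring, with two carbon-oxygen bonds partly broken and two partly made. In the forecaster's view an exchange of this kind should be costly. The small ring was expected to force the angles at the migrating oxygens away from their preferred values. C4 was expected to take up the new oxygen with only weak help from its carbonyl pi bond. The forecaster judged C8 poorly set up to stabilise a tetracoordinate arrangement. These costs should lift the barrier above those of ordinary heterolytic substitutions. The forecaster judged the overall change close to thermoneutral. The gain in the methyl ester was expected to offset roughly the loss in the enol ether. A high barrier with so even a balance should give a roughly symmetric transition state, central on the path. Both partial bonds at C4 were expected to be stretched to similar lengths. The forming C4-O5 bond should be slightly shorter than the breaking C4-O3 bond, since the forecaster thought C4 somewhat more electrophilic toward the alkoxy oxygen than toward the peroxy oxygen.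

The calculation locates a saddle point with a single imaginary frequency of 236i cm-1. Its motion is shared out over the ring: C8-O5 makes up 54% of the stretching of the four forming and breaking bonds in the imaginary mode, and C4-O5 makes up 19% of the stretching of the four forming and breaking bonds in the imaginary mode. C4-O3 makes up 16% of the stretching of the four forming and breaking bonds in the imaginary mode, and C8-O3 makes up 11% of the stretching of the four forming and breaking bonds in the imaginary mode. The level is ωB97M-V/def2-TZVP//B3LYP-D3(BJ)/def2-SVP in the gas phase and the energies are given in electronic energy, unless something else is named; a barrier is counted from the minimum at the reactant end of the path. The climb to this saddle point comes out as a barrier of 94.6 kcal/mol in electronic energy above the minimum at the reactant end of the path at ωB97M-V/def2-TZVP//B3LYP-D3(BJ)/def2-SVP in the gas phase. The blind forecast of 60.0 kcal/mol for the barrier in electronic energy above the minimum at the reactant end of the path at ωB97M-V/def2-TZVP//B3LYP-D3(BJ)/def2-SVP in the gas phase was 34.6 kcal/mol too low.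

Attention now moves to the two bonds at C4. The path starts from C4-O3 at 1.35 Å at the reactant end of the path. Next comes C4-O3 at 1.48 Å at the transition state. The forecast of 1.95 Å for C4-O3 was 0.47 Å too long. For the other bond at C4, the path ends with C4-O5 at 1.33 Å at the product end of the path. Set beside it is C4-O5 at 1.47 Å at the transition state. The forecast of 1.90 Å for C4-O5 was 0.43 Å too long.

The bonds at C8 make up the second pair. There the path starts from C8-O5 at 1.35 Å at the reactant end of the path and runs to C8-O5 at 2.13 Å at the transition state. The other member of the pair appears as C8-O3 at 2.27 Å and ends as C8-O3 at 1.36 Å at the product end of the path.

The bond orders are of Wiberg's kind, in the IAO basis and the charges are IAO charges, at B3LYP-D3(BJ)/def2-SVP. How far has each bond come at the saddle point? The ring holds C4-O5 with a bond order of 0.76 at the transition state and C4-O3 with a bond order of 0.78. Its other two members are C8-O5 with a bond order of 0.29 and C8-O3 with a bond order of 0.18. At C4, C4-O5 has made 67% of its change in bond order, and C4-O3 has made 29% of its change in bond order. For the pair at C8, C8-O5 has made 73% of its change in bond order, and C8-O3 has made 17% of its change in bond order. The four forming and breaking bonds have made 47% of their change in bond order on average. Last comes the position of the saddle point on the path. The blind forecast that the transition state would be central holds: the transition state is central.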